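On `[CH:2]#[N+:4][CH2-:1]` the two carbon ends carry hydrogen alone: C1, with a formal negative charge, bears two hydrogens and C2 bears one, and between them stands N4, with a formal positive charge, triply bonded to C2 and singly bonded to C1. On `C[C:6]#[C:5]c1cccc(Cl)c1` the two alkyne carbons carry different groups: C6 bears a methyl group, and C5 bears a phenyl ring with chlorine meta to the alkyne. The reaction as drawn is `[CH:2]#[N+:4][CH2-:1].C[C:6]#[C:5]c1cccc(Cl)c1>>C[C:6]1=[C:5](c2cccc(Cl)c2)[CH2:1][N:4]=[CH:2]1`. The step drawn here, read from left to right, is a 1,3-dipolar cycloaddition of a nitrile ylide to an alkyne. C2-C6 forms between the ylide end with one hydrogen and the methyl-bearing alkyne carbon, and C1-C5 forms between the ylide end with two hydrogens and the aryl-bearing alkyne carbon. C6-C5, a triple bond in the alkyne, is a double bond in the product. The product `C[C:6]1=[C:5](c2cccc(Cl)c2)[CH2:1][N:4]=[CH:2]1` holds a new five-membered ring of C1, N4, C2, C6 and C5 and has no formal charges; N4 is doubly bonded to C2, and C1 is a ring methylene group between N4 and C5. Both barriers are electronic energies in the gas phase, counted from the separated molecules, on geometries from B3LYP-D3(BJ)/def2-SVP. From M06-2X/def2-TZVP to ωB97M-V/def2-TZVP this step's barrier goes from 10.7 kcal/mol to 10.1 kcal/mol: by -0.6 kcal/mol. Eight of ten of the 143 steps of its class computed alike show a move between -0.7 kcal/mol and 0.0 kcal/mol, with a median of -0.4 kcal/mol: this step lies inside that span. A small median move, -0.4 kcal/mol: the allowance is what to mind; take the barrier at M06-2X/def2-TZVP of a next step computed alike and add the median of its class; the barrier at ωB97M-V/def2-TZVP should lie within 0.4 kcal/mol of that: of the steps counted, eight of ten or more bear that out. With nothing added this step's barriers at M06-2X/def2-TZVP and at ωB97M-V/def2-TZVP lie 0.6 kcal/mol apart; with the median added the sum reads 10.3 kcal/mol and misses by 0.2 kcal/mol: within the allowance. None of the 143 steps counted is this step.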